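`COC/[N:4]=[C:6](\C)[N:2]=[N+:1]=[N-:9]`

N4-N9 is the one bond to be made in this step: it forms between the nitrogen of the carbon-nitrogen double bond, N4, and the terminal azide nitrogen, N9, and no bond breaks outright. The whole change is `COC/[N:4]=[C:6](\C)[N:2]=[N+:1]=[N-:9]>>COC[n:4]1[c:6](C)[n:2][n:1][n:9]1`. The reactant, `COC/[N:4]=[C:6](\C)[N:2]=[N+:1]=[N-:9]`, holds its reacting atoms in a chain of five: N4, C6, N2, N1 and N9. N4 is doubly bonded to C6, C6 is singly bonded to N2, and N2, N1 and N9 make up the azide group, with a formal positive charge on N1 and a formal negative charge on N9. N4 bears a methoxymethyl group, attached through its methylene carbon, and the oxygen of that group carries a methyl group. C6 bears a methyl group of its own. N1 and N9 carry no substituent. N4 and N9 are the two ends of the chain, so the new bond closes a ring. In the same step C6-N2 rises to a double bond, and N4-C6 and N2-N1 each drop to a single bond, as the ring written with alternating bonds has them. N1-N9, a double bond of the azide group, passes into the ring as a delocalised ring bond. The product, `COC[n:4]1[c:6](C)[n:2][n:1][n:9]1`, is a tetrazole. Its ring has five atoms, four of them nitrogen and one of them carbon. The drawn product carries no formal charge on any atom. The methoxymethyl group stays on N4, now a ring nitrogen, and the methyl group stays on C6, the only ring carbon. N2, N1 and N9 are the other three ring nitrogens, and they run in an unbroken row from C6 round to N4. No atom enters or leaves and no hydrogen moves, so reactant and product are isomers.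

A card of this reaction's class is counted over 31 reactions that we have computed ourselves, each with a path that joins its two ends; each is, as drawn, an azide-tetrazole ring closure; all of them start from an acetimidoyl azide. The level is ωB97M-V/def2-TZVP//B3LYP-D3(BJ)/def2-SVP in the gas phase, the energies are electronic, and a barrier counts from the minimum at the reactant end of the path. Eight of ten barriers of the card lie between 13.7 kcal/mol and 15.7 kcal/mol; the median is 15.1 kcal/mol. With each member left out in turn, the median of the others misses its barrier by 0.8 kcal/mol on the mean and comes within two kcal/mol for 97% of them. Left out in its turn, this reaction is given 15.1 kcal/mol. Computed for this reaction itself, the barrier is 13.5 kcal/mol. Among the card's barriers this one lies under the lower end of the span that holds eight of ten. The estimate came out 1.6 kcal/mol too high, a miss larger than the card's mean error of 0.8 kcal/mol. At the saddle point, N4-N9 measures 2.13 Å to 2.19 Å in eight of ten of the card's reactions, 2.16 Å by the card's estimate and 2.20 Å in the calculation. By how far its bonds have changed, this is an early transition state.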